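Which bonds change when these two molecules combine, and how high is the barrier of the step: `CCC(C)=[C:3]=[O:5].CO[C:9](C)=[C:1]=O>>CC/C(C)=[C:3]1/[O:5][C:1](=O)[C@:9]1(C)OC`?

The step drawn here, read from left to right, is a [2+2] cycloaddition of two ketenes to a 4-alkylidene beta-lactone (the diketene type).

Two bonds have to be made, C9-C3 and C1-O5, and none has to be broken outright. Two double bonds are affected as well: C9-C1 drops to a single bond, and C3-O5 drops to a single bond.

Now let us see where these atoms sit. In the left-hand molecule, C3 is the central carbon. It has a double bond to O5 on one side and a double bond on the other side to a carbon bearing an ethyl group and a methyl group. In the right-hand molecule, C1 is the central carbon. It has a double bond to an unlabelled oxygen on one side and a double bond to C9 on the other, and C9 bears a methyl group and a methoxy group.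

Both new bonds run between the two molecules. The C9-C3 bond forms between the substituted end of the right-hand molecule and the central carbon of the left-hand one. The C1-O5 bond forms between the central carbon of the right-hand molecule and the oxygen of the left-hand one.

The product holds a new four-membered ring, running C3, O5, C1, C9 and back to C3. In it, C3 bears a double bond outside the ring to the carbon with the ethyl and methyl groups, O5 is the ring oxygen, and C1 bears the unlabelled oxygen as a carbonyl group. C9 bears its methyl and methoxy groups, and its configuration is fixed as drawn.

In this class two molecules meet at the saddle point; level, geometries and harmonic frequencies: B3LYP-D3(BJ)/def2-SVP, gas phase; both barriers count from the separated molecules.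

Added here is the change in zero-point energy, the energy that a molecule's vibrations keep even at absolute zero.

A correction of +1.1 kcal/mol leads from 12.8 kcal/mol in electronic energy to 13.9 kcal/mol with zero-point energy.

Four in five of 272 counted reactions of the class show a correction from +0.8 kcal/mol to +1.9 kcal/mol, median +1.3 kcal/mol.

Adding 1.3 kcal/mol to the electronic barrier of each of these reactions gave the one with zero-point energy to within 0.6 kcal/mol in at least four cases in five: the margin to keep.

This reaction's own sum, 14.1 kcal/mol, misses the computed 13.9 kcal/mol by 0.2 kcal/mol: inside the margin.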